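Look at the reaction as drawn: `N(c1cc[c:8](C#N)[cH:7][c:9]1[O:2][C:3](C)(C)[CH:5]=[CH2:1])C(Nc1c(cccc1)Br)=O>>C[C:3](C)=[CH:5][CH2:1][C@@H:7]1[C:9](C(=CC=[C:8]1C#N)NC(=O)Nc1c(cccc1)Br)=[O:2]`. What sits on the reacting atoms? C3 carries two methyl groups, the oxygen O2 and the vinyl carbon C5, and C5 is double-bonded to the terminal methylene carbon C1. O2 joins C3 to the ring carbon C9. One ring neighbour of C9 carries a urea group with a bromophenyl ring on it. The other neighbour is C7, which bears a hydrogen. Next to C7 stands C8, and C8 bears the cyano group.

The step is a Claisen rearrangement of an allyl aryl ether.

Which bonds have to change? Compare the two sides. In the product, C1 is bonded to C7, and C3 and O2 are no longer bonded. So one bond forms, C1-C7, and one breaks, C3-O2. Other bonds change in the drawing as well. O2-C9 becomes double, and C5-C3 becomes a double bond. C1-C5 falls to a single bond, and so do C9-C7 and C7-C8. In the product, C7 bears its hydrogen and the new chain.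

Now you have two open questions. How long are C1-C7 and C3-O2 at the saddle, and how much bonding does each of them have there?

Take the lengths. For the bond that has to break, the calculation shows C3-O2 at 1.47 Å at the reactant end. At the transition state you find lengths of 2.22 Å for C1-C7 and 2.18 Å for C3-O2 in the transition structure. On the other side of the step stands a C1-C7 distance of 1.57 Å at the path's product end.

Now the bonding. Note that bond orders are of Wiberg's kind, by GFN2-xTB. The saddle point has a bond order of 0.31 for C1-C7 at the transition state and a bond order of 0.24 for C3-O2. What about the neighbouring bonds? On the ring side you find a bond order of 1.22 for C9-C7, a bond order of 1.22 for C7-C8 and a bond order of 1.44 for O2-C9. On the chain side there are a bond order of 1.41 for C5-C3 and a bond order of 1.50 for C1-C5.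

For the energies, values are gas-phase electronic energy, counted from the minimum at the start of the path, if nothing else is said. The origin of geometries and energies is OrbMol v2, a neural network potential. How high is the climb? The calculation returns a barrier that comes to 29.9 kcal/mol. And where does the step finish? The computed step carries a reaction energy of 5.2 kcal/mol from one end of the path to the other. One initial conformer lies behind the barrier. The potential mimics ωB97M-V in def2-TZVPD. A correction fitted to DFT on similar steps lowered the energy of the saddle point by three tenths of a kcal/mol.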